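Between `N#CC[N:5]=[N+:4]=[N-:2]` and `CC(C)[C:9]1=[CH:1]CCC1`, the bonds to be made run from N5 and N2 to C1 and C9, while C1-C9 drops to a single bond and N5-N4 drops to a single bond. No atom leaves either molecule. A sceptic wants the atoms straight before anything else. N5 carries the cyanomethyl group and N2 is the terminal nitrogen. C9 carries the isopropyl group, C1 carries a hydrogen, and both belong to a ring of five carbons.

That leaves two ways of pairing the ends. One pairing closes N5-C1 and N2-C9, placing the isopropyl-bearing carbon at the terminal nitrogen: `N#CC[N:5]=[N+:4]=[N-:2].CC(C)[C:9]1=[CH:1]CCC1>>CC(C)[C@@:9]12CCC[C@@H:1]1[N:5](CC#N)[N:4]=[N:2]2`. The other closes N5-C9 and N2-C1, placing that carbon at the substituted nitrogen: `N#CC[N:5]=[N+:4]=[N-:2].CC(C)[C:9]1=[CH:1]CCC1>>CC(C)[C@:9]12CCC[C@H:1]1[N:2]=[N:4][N:5]2CC#N`. In each path the reacting atoms form a ring of five atoms at the transition state.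

What has to be known, then? How high does each transition state stand above the shared start? Where on its path does each one sit? Are its two new bonds equally advanced? What charge do C1 and C9 carry there? And how do the two products compare?

Any height needs a stated basis. The setting, unless another is named: electronic energy, ωB97M-V/def2-TZVP//B3LYP-D3(BJ)/def2-SVP, the gas phase, with a barrier measured from the separated molecules. With that fixed, the two transition states can be set side by side. From the isopropyl-bearing carbon at terminal nitrogen path to the isopropyl-bearing carbon at substituted nitrogen path the barrier in electronic energy above the separated molecules at ωB97M-V/def2-TZVP//B3LYP-D3(BJ)/def2-SVP in the gas phase goes down by 1.6 kcal/mol, from 17.4 kcal/mol to 15.8 kcal/mol. On these two barriers, the isopropyl-bearing carbon at substituted nitrogen path is favoured over the isopropyl-bearing carbon at terminal nitrogen path, of the paths computed.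

A sceptic then looks inside the two transition states, and the terms used there need defining. By bond order is meant the Wiberg bond order in the IAO basis, by charge the IAO charge, at B3LYP-D3(BJ)/def2-SVP. Where do these structures stand on their paths? The transition state is early in both paths. What of the progress of the forming bonds and the charges on the two nitrogen ends? The two paths are about the same in the mean share of their change in bond order that the two forming bonds have made, the charge on N5 and the charge on N2, all at the transition state. Are the two new bonds being made evenly in each path? The synchronicity at the transition state of the isopropyl-bearing carbon at substituted nitrogen path, 0.84, is smaller than that at the transition state of the isopropyl-bearing carbon at terminal nitrogen path, 0.92.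

The carbon ends remain to be inspected. The first pairing carries a charge of -0.10 e on C1 at the transition state of the isopropyl-bearing carbon at terminal nitrogen path and a charge of 0.01 e on C9. The second pairing carries a charge of 0.07 e on C9 at the transition state of the isopropyl-bearing carbon at substituted nitrogen path and a charge of -0.15 e on C1.

Next comes the far end of each path, the finished ring. How do the two reaction energies stand? The reaction energy in electronic energy between the separate, relaxed molecules of the two sides at ωB97M-V/def2-TZVP//B3LYP-D3(BJ)/def2-SVP in the gas phase on the isopropyl-bearing carbon at substituted nitrogen path, -35.9 kcal/mol, is higher than that on the isopropyl-bearing carbon at terminal nitrogen path, -38.8 kcal/mol. One question is left for the careful reader: what does the geometry's own level give for the two barriers? The barrier in electronic energy above the separated molecules at B3LYP-D3(BJ)/def2-SVP in the gas phase on the isopropyl-bearing carbon at terminal nitrogen path, 10.4 kcal/mol, is higher than that on the isopropyl-bearing carbon at substituted nitrogen path, 8.9 kcal/mol.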